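In `N[C:4](=O)[NH:8]O[CH:6]=[O:2]>>N[C:4](=O)[O:2][CH:6]1O[NH:8]1`, two bonds have to be made, N8-C6 and C4-O2, and one has to be broken, N8-C4. The steps of its class are taken from two public data sets and computed anew: those in which the same pattern of bonds between the same elements forms, breaks and changes in order. The reactant, `N[C:4](=O)[NH:8]O[CH:6]=[O:2]`, is a urea in which one nitrogen, N8, carries a hydrogen and a formyloxy group. C4 is the carbonyl carbon of the urea: it bears an amino group, a doubly bonded oxygen and N8. The formyloxy group runs from N8 through an oxygen atom that has no label to C6, a carbon that bears one hydrogen and is doubly bonded to O2. C4 and O2 are the two ends of a chain of five atoms, with N8, the unlabelled oxygen and C6 between them; N8 and C6 are the two neighbours of that oxygen. The amino group and the doubly bonded oxygen on C4 stand there on both sides of the arrow. The unlabelled oxygen likewise stays bonded to N8 and to C6 on both sides. In the step, N8-C4 breaks, C4-O2 forms as a new bond, and C6-O2 drops to a single bond. At the saddle point the reacting atoms N8, C4, O2 and C6 form a ring of four atoms. New in the product, `N[C:4](=O)[O:2][CH:6]1[NH:8]O1`, is a ring of three atoms, closed by N8-C6 and made up of C6, the unlabelled oxygen and N8; N8 there bears one hydrogen, C6 bears one hydrogen and O2, and O2 links the ring to C4. Gas phase, electronic energies, barriers from the minimum at the reactant end of the path; the geometries come from B3LYP-D3(BJ)/def2-SVP. This step's barrier is 68.3 kcal/mol at B3LYP/def2-SVP and 67.9 kcal/mol at B3LYP-D3(BJ)/def2-SVP: it moves by -0.4 kcal/mol. That move has a median of -0.3 kcal/mol in its class (96 steps computed alike) and runs from -1.0 kcal/mol to +0.2 kcal/mol in eight of ten: this step lies inside that span. Between B3LYP/def2-SVP and B3LYP-D3(BJ)/def2-SVP the class's median move is small, -0.3 kcal/mol: on a next step of this class computed alike it is the allowance that counts: 0.7 kcal/mol around the barrier at B3LYP/def2-SVP with the median added, as in eight of ten or more of these steps. On this step itself 68.3 kcal/mol with the median added gives 68.0 kcal/mol, 0.1 kcal/mol from the 67.9 kcal/mol at B3LYP-D3(BJ)/def2-SVP: within that allowance; without the median added the miss is 0.4 kcal/mol; this step is one of the 96 steps counted.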